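`C[C:8]#[N+:3][C-:5](F)[CH:4]=[CH2:1]`

A methyl group sits on C8 and a fluorine atom on C5. C5 also carries a vinyl group, with C4 as its inner carbon and C1 as its methylene end. The reaction as drawn is `C[C:8]#[N+:3][C-:5](F)[CH:4]=[CH2:1]>>C[C:8]1=[N:3][C:5](F)=[CH:4][CH2:1]1`. The step drawn here, read from left to right, is a 1,5-electrocyclisation of a C-vinyl nitrile ylide.

How are these atoms linked in the reactant? They form an open chain of five atoms, in the sequence C8, N3, C5, C4, C1. C8 is joined to N3 by a triple bond, N3 to C5 by a single bond, C5 to C4 by a single bond, and C4 to C1 by a double bond. N3 bears the formal positive charge and C5 the formal negative charge. C4 bears one hydrogen, C1 two, and C8, N3 and C5 none.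

Which bond is new? C8-C1 forms, and it joins the two ends of that chain. No bond breaks, and no hydrogen changes its place.

What becomes of the bonds between those ends? C4-C1 drops to a single bond and C5-C4 rises to a double bond. The triple bond at N3 is drawn as a double bond in the product, and both formal charges are gone from the drawing.

What does the product hold that the reactant lacks? It holds a five-membered ring of four carbons and one nitrogen, with two double bonds inside it. The methyl group and the fluorine atom are now substituents on that ring, and C1 is its methylene member, bonded to C8 and C4.

Both barriers are electronic energies in the gas phase, counted from the reactant at its lowest located minimum, on geometries from B3LYP-D3(BJ)/def2-SVP. From B3LYP-D3(BJ)/def2-SVP to ωB97M-V/def2-TZVP this step's barrier goes from 11.6 kcal/mol to 8.7 kcal/mol: by -2.9 kcal/mol. Among the 66 steps of its class computed alike the median move is -2.7 kcal/mol; between -3.4 kcal/mol and -2.2 kcal/mol lie eight of ten: this step lies inside that span. In eight of ten or more of these steps the class's median, added to the barrier at B3LYP-D3(BJ)/def2-SVP, gave the barrier at ωB97M-V/def2-TZVP to within 0.7 kcal/mol: on a next step of the class computed alike allow for that much. For this step too the sum came within the allowance: 8.9 kcal/mol, 0.2 kcal/mol from its barrier at ωB97M-V/def2-TZVP; taken as it is, the barrier at B3LYP-D3(BJ)/def2-SVP misses that at ωB97M-V/def2-TZVP by 2.9 kcal/mol; this step is one of the 66 steps counted.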